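The bonds to be made and broken can be read straight off the labelled drawing: `[CH:9]#[N+:7][CH2-:5].COC[C:4](C(F)F)=[O:8]>>COC[C@@:4]1(C(F)F)[CH:9]=[N:7][CH2:5][O:8]1`. The step drawn here, read from left to right, is a 1,3-dipolar cycloaddition of a nitrile ylide to a carbonyl group. The left side holds two molecules. One, `[CH:9]#[N+:7][CH2-:5]`, is the nitrile ylide, a chain of three heavy atoms: C9 carries one hydrogen and a triple bond to N7, N7 carries the formal plus charge, and C5 is a methylene end with the formal minus charge. The other, `COC[C:4](=[O:8])C(F)F`, is a ketone, with O8 double-bonded to C4. That carbonyl carbon carries a methoxymethyl group and a difluoromethyl group. Two bonds form: C9-C4 joins the hydrogen-bearing end of the ylide to the carbonyl carbon, and C5-O8 joins the methylene end to the carbonyl oxygen. No bond breaks outright. C4-O8 drops to a single bond, and the link between C9 and N7 is a double bond on the product side. The product, `COC[C@@:4]1(C(F)F)[CH:9]=[N:7][CH2:5][O:8]1`, is one neutral molecule with a five-membered ring of C4, C9, N7, C5 and O8. C4 is drawn there as a stereocentre with one defined configuration. The comparison is of electronic energies in the gas phase; reaction energies are differences between the separate, relaxed molecules of the two sides; both levels are run on one set of geometries, from B3LYP-D3(BJ)/def2-SVP. This step's reaction energy reads -60.3 kcal/mol at B3LYP-D3(BJ)/def2-SVP and -65.0 kcal/mol at ωB97M-V/def2-TZVP, a shift of -4.7 kcal/mol. Over 51 counted steps of this class, the shift has a median of -6.0 kcal/mol, eight of ten from -6.5 kcal/mol to -5.2 kcal/mol; this step is among those counted and lies over that span. On a further step of the class, the estimate of the reaction energy at ωB97M-V/def2-TZVP is the value at B3LYP-D3(BJ)/def2-SVP less 6.0 kcal/mol, give or take 0.8 kcal/mol, that span's farthest reach from its median; that margin is on the change of level alone. Worked on this step, -60.3 kcal/mol less 6.0 kcal/mol makes -66.3 kcal/mol, where ωB97M-V/def2-TZVP gives -65.0 kcal/mol; 1.3 kcal/mol apart, outside the margin.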